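In the reaction `CC/[CH:6]=[N+:3](/C)[O-:7].FC(F)(F)[C:5]#[C:4]C(F)(F)F>>CC[C@@H:6]1[N:3](C)[O:7][C:4](C(F)(F)F)=[C:5]1C(F)(F)F`, C6 of the nitrone carries an ethyl group and a hydrogen, N3 next to it carries a methyl group, and each of the alkyne carbons C4 and C5 carries a trifluoromethyl group. The step drawn here, read from left to right, is a 1,3-dipolar cycloaddition of a nitrone to an alkyne. The nitrone is a neutral molecule with two formal charges: N3 is drawn positive and O7 negative, with O7 singly bonded to N3 and N3 double bonded to C6. The alkyne is a four-carbon chain with the triple bond C5-C4 at its centre and six fluorine atoms on its two ends. The right side is a single molecule that holds every atom of the two on the left. Two bonds form: C6-C5 joins the nitrone carbon to one alkyne carbon, and O7-C4 joins the nitrone oxygen to the other. C6-N3 drops to a single bond, and C5-C4, triple on the left, is drawn as a double bond in the product. No pair of atoms bonded on the left stands apart on the right. The ring that closes has five members, C6, N3, O7, C4 and C5, with nitrogen and oxygen adjacent. N3 and O7 carry no formal charge in the product: N3 has three single bonds, to C6, O7 and its methyl carbon, and O7 has two, to N3 and C4. C6 has four different neighbours, namely hydrogen, the ethyl carbon, N3 and C5, and the product is drawn with one configuration at this centre. The energies are electronic, in the gas phase; by reaction energy is meant the difference between the separate, relaxed molecules of the two sides; only the level of the energy changes: the geometries are those of B3LYP-D3(BJ)/def2-SVP. This step's reaction energy is -49.7 kcal/mol at B3LYP/def2-SVP and -58.8 kcal/mol at B3LYP-D3(BJ)/def2-SVP, a shift of -9.1 kcal/mol. Over 416 counted steps of this class, the median shift is -6.9 kcal/mol, with eight of ten between -8.7 kcal/mol and -5.4 kcal/mol; this step is among those counted and lies under that span. As to a further step of the class, the class's rule gives its reaction energy at B3LYP-D3(BJ)/def2-SVP as the one at B3LYP/def2-SVP less 6.9 kcal/mol, give or take 1.8 kcal/mol (how far the span above reaches from its median); that margin is on the change of level alone. Worked on this step, -49.7 kcal/mol less 6.9 kcal/mol makes -56.6 kcal/mol; the value computed at B3LYP-D3(BJ)/def2-SVP is -58.8 kcal/mol, 2.2 kcal/mol away, outside the margin.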